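You can read the groups on the reacting atoms straight off this drawing: `COC(=O)O[C:4](=[CH2:1])[CH2:2][O:6][S@@:8](C)=O>>COC(=O)O[C:4]([CH2:1][S@:8](C)(=O)=[O:6])=[CH2:2]`. As drawn, from left to right, this step is a [2,3] rearrangement of an allyl sulfinate to an allyl sulfone. What sits at the reacting atoms of the reactant? C4 carries the oxygen of a methyl carbonate group and is doubly bonded to C1, a methylene end. C4 is also singly bonded to C2, a methylene carbon that holds O6. O6 links C2 to S8, and S8 carries a methyl group and a doubly bonded oxygen besides. Which bonds change on the way to the product? The C1-S8 bond forms and the C2-O6 bond breaks. C4-C2 rises to a double bond, C1-C4 drops to a single bond, and O6-S8 rises to a double bond. What do you find at these atoms in the product? S8 is now a sulfone sulfur, bonded to C1 and doubly bonded to both oxygens. C1 is a methylene carbon between S8 and C4, and C2 is the methylene end of the double bond at C4, the carbon that holds the carbonate oxygen. The geometries are those optimised in the gas phase, and a solvent model enters by single-point energies on them; barriers are heights above the reactant at its lowest located minimum; barriers are told in electronic energy, at B3LYP-D3(BJ)/def2-SVP. From a conductor-like polarizable continuum model of acetonitrile to the SMD (solvation model based on density) continuum model of acetonitrile this step's barrier goes from 34.5 kcal/mol to 35.1 kcal/mol, a shift of +0.6 kcal/mol with the change of model. Across the 96 steps counted in this class, the shifts centre on a median of +0.5 kcal/mol, with eight of ten inside +0.3 kcal/mol to +0.9 kcal/mol; this step, itself counted, lies within that span. If a further step of this class is in question, the class's rule gives that step's barrier in the SMD model of acetonitrile as the one in the conductor-like model of acetonitrile plus 0.5 kcal/mol, the margin being 0.4 kcal/mol (so far does the span reach from its median); the margin is on the shift alone, not on how true either model is; with 0.4 kcal/mol of margin on 0.5 kcal/mol, eight cases of ten share the sign of the shift, while its size runs from +0.3 kcal/mol to +0.9 kcal/mol. On the present step 34.5 kcal/mol plus 0.5 kcal/mol comes out at 35.0 kcal/mol; the calculation in the SMD model of acetonitrile gives 35.1 kcal/mol, a distance of 0.1 kcal/mol, inside the margin; with nothing added the gap would be 0.6 kcal/mol.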